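In `C[N:7](C)/[C:4](O)=[C:8](/N)[C:3]#N>>C[N:7](C)[C:3]#N.N[C:8]#[C:4]O` N7-C3 has to be made, and C8-C3 and N7-C4 have to be broken. The bonds that change in this step: a carbon-nitrogen bond forms, a carbon-carbon bond breaks, a carbon-nitrogen bond breaks and a carbon-carbon double bond becomes a triple bond; the members of its class, steps that start from one molecule, drawn from a public data set and recomputed here, share this pattern. For the class it counts which bonds change and which of them share an atom, nothing else in the molecule; no member has more than 10 non-hydrogen atoms. The reactant is one open-chain molecule built around the double bond between C4 and C8. C4 bears a hydroxyl group and the dimethylamino group, attached through its nitrogen N7. C8 bears an amino group and the cyano group, attached through its carbon C3. As drawn, the dimethylamino group and the cyano group stand on the same side of the double bond, and the amino group stands across it from N7. N7 and C3 share no bond in the reactant; the chain through C4 and C8 is what links them. In this step N7 gives up C4 and takes C3 as its partner, C3 parts from C8, and the one molecule comes apart into two. At the saddle point the reacting atoms N7, C4, C8 and C3 form a ring of four atoms. One product is dimethylcyanamide, whose new N7-C3 bond joins the dimethylamino nitrogen to the cyano carbon. The other is an alkyne: C4-C8 rises to a triple bond, with C4 now bearing the hydroxyl group alone and C8 the amino group alone. Measured from the minimum at the reactant end of the path, the two barriers share one level, B3LYP-D3(BJ)/def2-SVP in the gas phase, which also gave geometries and harmonic frequencies; in this class one molecule passes through the saddle point. The energy that vibrations keep at absolute zero, the zero-point energy, differs between starting point and saddle point: that difference is added to the electronic barrier. This step's barrier is 86.5 kcal/mol in electronic energy and 84.3 kcal/mol with zero-point energy: a correction of -2.2 kcal/mol. -2.8 kcal/mol is the median correction over 50 of the class's steps, and -3.8 kcal/mol to -2.2 kcal/mol holds four in five of them; the step told here lies at the upper end of that range. On a further step of the class take 2.8 kcal/mol off the electronic barrier and keep a margin of 1.0 kcal/mol: that held in at least four of five counted steps. Checked on this step itself: 83.7 kcal/mol from the rule, 84.3 kcal/mol from the calculation, a distance of 0.6 kcal/mol, inside the margin. B3LYP-D3(BJ)/def2-SVP puts this step's electronic barrier too low: on the same geometries ωB97M-V/def2-TZVP gives 93.9 kcal/mol.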